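A: The step as drawn is `O(c1ccc(cc1)-c1cn(c2ncnc(N)c21)C[C@H]1CCCN1S(=O)([CH:6]=[CH2:4])=O)c1ccccc1.[N:1](C)(C)[CH2:5]>>c1(Oc2ccc(cc2)-c2c3c(ncnc3N)n(c2)C[C@H]2CCCN2S([CH:6][CH2:4][CH2:5][N:1](C)C)(=O)=O)ccccc1`. The forecaster thought that the lone pair on N1 should make the radical centre C5 strongly nucleophilic.

B: And the other partner?

A: The forecaster reasoned that the sulfonyl group should polarise the double bond and make C4 the electrophilic, open site. The change drawn is an addition of a carbon radical to the unsubstituted end of an alkene that bears a sulfonyl group.

B: What can be read straight off the drawings?

A: One new bond forms, C4-C5, and C4-C6 becomes single. In the product the unpaired electron stands on C6.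

B: What did the forecaster make of the transition state?

A: It reasoned that the polar match should add charge-transfer stabilisation there. It pictured an early transition state with a long forming bond. It expected that bond to be somewhat longer than for a simple alkyl radical adding to an unactivated alkene.

B: And the height of the barrier?

A: The forecaster expected the polar match to keep the electronic barrier down. It reasoned that the transition state should be tighter than the weakly held partners. Soft modes between them should be lost, and that loss should add to the free energy barrier.

B: Before any numbers, what stands behind them?

A: Both geometries and energies are those of OrbMol v2 (a neural network potential). The zero is the two partners' complex, with gas-phase free energy (Grimme's treatment of low modes, 298 K, 1 atm).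

B: Then the forming bond. How long is it at the saddle point?

A: The optimised saddle point has C4-C5 measuring 2.22 Å at the saddle point. The guess of 2.40 Å for C4-C5 is 0.18 Å longer than the calculated value. For comparison, the product has C4-C5 of length 1.56 Å at the product end.

B: What about the double bond of the substrate?

A: For that bond the computed structures give a C4-C6 distance of 1.32 Å at the start of the path, C4-C6 measuring 1.37 Å at the saddle point and C4-C6 measuring 1.47 Å at the end of the path.

B: And the bond beside the radical centre?

A: Here the three structures carry N1-C5 measuring 1.37 Å at the path's reactant end, N1-C5 measuring 1.35 Å at the saddle point and N1-C5 measuring 1.44 Å at the product end of the path.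

B: Now the energies. What does the step as a whole give?

A: The calculation assigns it a reaction energy of -10.8 kcal/mol, between the minima at either end.

B: How high is the saddle point?

A: The step has a barrier of 5.2 kcal/mol. The blind forecast of 6.0 kcal/mol for the barrier lies 0.8 kcal/mol over the calculated value. The start is one located arrangement of the partners, in one conformer, which need not be the lowest. The potential approximates ωB97M-V/def2-TZVPD.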